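The forecaster had before it the two drawn structures, the list of bonds that change, the level and the medium; it had no number of the calculation. The reactant is `[H]/N=[C:1](\[CH:6]=O)[C:4]1=[CH:9]C1` and the product is `N=[C:1]=[C:4]1C[CH:9]1[CH:6]=O`. In the reactant the formyl carbon C6 is bonded to the imine carbon C1, and C1 is bonded to C4, one of the two doubly bonded carbons of a three-membered ring; the other is C9. In the product the formyl group stands on C9. Between the two pictures C1-C6 breaks and C6-C9 forms. C1-C4 rises to a double bond, and C4-C9 drops to a single bond. The reacting atoms C1, C4, C9 and C6 make up a ring of four atoms at the saddle point.

The forecaster pictured the formyl carbon bridging the two termini of a delocalised three-carbon unit. It reasoned that a migrating carbon over so short a framework would make the geometry awkward, and that the electronic reorganisation would be considerable. The forecaster expected the product to lie below the reactant, and it argued that this should hold the barrier down only in part. From the same expected release of energy it inferred that the breaking bond would be stretched only in part, while the forming bond should still be the longer of the two. For the character of the transition state, the guess was central.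

The geometry comes first. At the saddle point the calculation gives C6-C9 at 1.98 Å and C1-C6 at 1.86 Å at the transition state. For the electronic side a convention is needed: by bond order is meant the Wiberg bond order in the IAO basis, by charge the IAO charge, at B3LYP-D3(BJ)/def2-SVP on the data set's geometries. The calculation then gives a bond order of 0.45 for C6-C9 at the transition state and a bond order of 0.47 for C1-C6. The two bonds of the carbon frame show a bond order of 1.26 for C1-C4 and a bond order of 1.19 for C4-C9. On how far each of the forming and breaking bonds has come: C6-C9 has made 43% of its change in bond order, and C1-C6 has made 50% of its change in bond order. The calculation also gives a synchronicity of 0.93 at the transition state.

The question of height comes next, and for it what follows is electronic energy at B3LYP-D3/TZVP in the gas phase wherever nothing else is named, with each barrier counted from the reactant as the data set optimised it on its own. The energies are the RGD1 data set's own, at B3LYP-D3/TZVP; the set assigned the saddle point to this reaction with a trained classifier and reports no path followed from it at a DFT level; bond orders and charges are ours, at B3LYP-D3(BJ)/def2-SVP on the data set's geometries. For the forward direction the calculation gives a barrier of 58.2 kcal/mol in electronic energy at B3LYP-D3/TZVP in the gas phase (above the reactant as the data set optimised it on its own). The balance between the two sides is a reaction energy of -9.7 kcal/mol in electronic energy at B3LYP-D3/TZVP in the gas phase (between the molecules of the two sides, each as the data set optimised it on its own). For the back reaction the calculation gives a reverse barrier of 68.0 kcal/mol in electronic energy at B3LYP-D3/TZVP in the gas phase (above the product as the data set optimised it on its own).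

The verdicts are taken item by item. On the height: the blind forecast of 38.0 kcal/mol for the barrier in electronic energy at B3LYP-D3/TZVP in the gas phase (above the reactant as the data set optimised it on its own) came out 20.2 kcal/mol too low. On the forming bond: the blind forecast of 2.25 Å for C6-C9 at the transition state came out 0.27 Å too long. On the breaking bond: the forecast of 2.05 Å for C1-C6 came out 0.19 Å too long. On the character of the saddle point: the blind forecast that the transition state would be central holds: this is a central transition state.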